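How high is the barrier of this step, and what exactly does that number mean?

Start with the groups on the reacting atoms, before any energy. The step as drawn is `C/[N+:3]([O-:9])=[CH:2]/c1ccc(Cl)cc1.C[C:7]#[C:8]CC#N>>C[N:3]1[O:9][C:8](CC#N)=[C:7](C)[C@H:2]1c1ccc(Cl)cc1`. In the first molecule, C2 carries a hydrogen and a chlorophenyl ring and is double-bonded to N3. N3 also carries a methyl group and O9, and the drawing gives N3 a positive charge and O9 a negative one. In the second molecule, C7 and C8 share a triple bond. C7 carries a methyl group, and C8 carries a methylene bearing the cyano group. Reading across, C2-C7 and O9-C8 form, C2-N3 drops to a single bond, and C7-C8 is drawn double in the product. The product holds a five-membered ring of C2, N3, O9, C8 and C7.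

As drawn, from left to right, this step is a 1,3-dipolar cycloaddition of a nitrone to an alkyne.

What would someone guess from the drawing alone? The forecaster reasoned that the methylene keeps the cyano group out of conjugation with the alkyne. It thought the methyl group on C7 only a weak donor. The forecaster expected such an alkyne to be a sluggish partner. It argued that both alkyne carbons must bend and pay for it in distortion. The forecaster expected a barrier above that of an addition to a terminal or electron-poor alkyne. The forecaster reasoned that two pi bonds are traded for two sigma bonds. It expected an alkyne addition to release more energy than an alkene addition. It expected a downhill step.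

Now for the calculation: unless the sentence names something else, read every energy as electronic energy at ωB97M-V/def2-TZVP on geometries from B3LYP-D3(BJ)/def2-SVP in the gas phase and every barrier as measured from the separated molecules. The first answer to your question is a barrier of 14.5 kcal/mol at ωB97M-V/def2-TZVP//B3LYP-D3(BJ)/def2-SVP in the gas phase, in electronic energy, above the separated molecules. On the height of the climb, the blind forecast of 23.0 kcal/mol for the barrier in electronic energy above the separated molecules at ωB97M-V/def2-TZVP//B3LYP-D3(BJ)/def2-SVP in the gas phase lies 8.5 kcal/mol over the calculated value.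

The same saddle point carries other numbers too. Zero-point energy is the vibrational energy that a molecule keeps even at absolute zero. Including it gives a barrier of 15.6 kcal/mol at ωB97M-V/def2-TZVP//B3LYP-D3(BJ)/def2-SVP in the gas phase, in electronic energy with zero-point energy, above the separated molecules. Enthalpy comes next, with a barrier of 15.0 kcal/mol at ωB97M-V/def2-TZVP//B3LYP-D3(BJ)/def2-SVP in the gas phase, in enthalpy, above the separated molecules. Free energy then gives a barrier of 29.7 kcal/mol at ωB97M-V/def2-TZVP//B3LYP-D3(BJ)/def2-SVP in the gas phase, in free energy (harmonic, 1 atm), above the separated molecules. A different treatment of the low modes gives a barrier of 30.2 kcal/mol at ωB97M-V/def2-TZVP//B3LYP-D3(BJ)/def2-SVP in the gas phase, in free energy (low modes after Grimme, 1 atm), above the separated molecules. A change of standard state turns the harmonic value into a barrier of 27.8 kcal/mol at ωB97M-V/def2-TZVP//B3LYP-D3(BJ)/def2-SVP in the gas phase, in free energy (harmonic, 1 M), above the separated molecules. The same change turns the low-mode value into a barrier of 28.3 kcal/mol at ωB97M-V/def2-TZVP//B3LYP-D3(BJ)/def2-SVP in the gas phase, in free energy (low modes after Grimme, 1 M), above the separated molecules.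

Now keep the geometries and change the method: on the geometries optimised at B3LYP-D3(BJ)/def2-SVP, the saddle point's and those of the minima on both sides, the barrier in electronic energy above the separated molecules in the gas phase comes to 10.2 kcal/mol at B3LYP-D3(BJ)/def2-SVP, 15.6 kcal/mol at B3LYP-D3(BJ)/def2-TZVP, 16.9 kcal/mol at M06-2X/def2-TZVP, 17.8 kcal/mol at ωB97X-D/def2-TZVP and 14.5 kcal/mol at ωB97M-V/def2-TZVP. Step by step, going from B3LYP-D3(BJ)/def2-SVP to B3LYP-D3(BJ)/def2-TZVP//B3LYP-D3(BJ)/def2-SVP, in electronic energy in the gas phase, raises the barrier, counted from the separated molecules, by 5.4 kcal/mol. Likewise, going from B3LYP-D3(BJ)/def2-SVP to M06-2X/def2-TZVP//B3LYP-D3(BJ)/def2-SVP, in electronic energy in the gas phase, raises the barrier, counted from the separated molecules, by 6.7 kcal/mol. And going from B3LYP-D3(BJ)/def2-SVP to ωB97X-D/def2-TZVP//B3LYP-D3(BJ)/def2-SVP, in electronic energy in the gas phase, raises the barrier, counted from the separated molecules, by 7.6 kcal/mol.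

Last, consider where the step leads. The step has a reaction energy of -36.4 kcal/mol at ωB97M-V/def2-TZVP//B3LYP-D3(BJ)/def2-SVP in the gas phase, in electronic energy, between the minima at the two ends of the path. It also has a reaction energy of -46.9 kcal/mol at ωB97M-V/def2-TZVP//B3LYP-D3(BJ)/def2-SVP in the gas phase, in electronic energy, between the separate, relaxed molecules of the two sides. The geometry's own level gives a reaction energy of -29.4 kcal/mol at B3LYP-D3(BJ)/def2-SVP in the gas phase, in electronic energy, between the minima at the two ends of the path. The blind forecast of -42.0 kcal/mol for the reaction energy in electronic energy between the separate, relaxed molecules of the two sides at ωB97M-V/def2-TZVP//B3LYP-D3(BJ)/def2-SVP in the gas phase lies 4.9 kcal/mol over the calculated value.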